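Here is the step, and you start with the bonds that have to be made and broken among its labelled atoms: `C[N:7]1[C:2](=[O:4])[C:5](=O)[C:6](Oc2ccccc2)=[C:8]1C(F)(F)F>>C/[N:7]=[C:8](\C(F)(F)F)[C:6](Oc1ccccc1)=[C:5]=O.[C-:2]#[O+:4]`. As drawn, from left to right, this step is a loss of carbon monoxide from a pyrrole-2,3-dione to an imidoylketene.

Which bonds are gone on the product side? N7-C2 breaks and C2-C5 breaks, and you see that both of them end at C2. Which bonds are new? Look for a pair of labelled atoms joined on the right and apart on the left, and you find none: this step makes no bond between atoms that were separate.

What do you have on the left? The reactant `C[N:7]1[C:2](=[O:4])[C:5](=O)[C:6](Oc2ccccc2)=[C:8]1C(F)(F)F` is a single molecule with a five-membered ring of N7, C2, C5, C6 and C8. C2 carries O4 as a carbonyl oxygen, and C5 carries a carbonyl oxygen of its own, so the two carbonyl carbons stand side by side in the ring. N7 bears a methyl group, C6 a phenoxy group and C8 a trifluoromethyl group, and C6 and C8 share the ring's carbon-carbon double bond.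

And on the right? Two molecules. One is `[C-:2]#[O+:4]`, carbon monoxide, made of C2 and O4 alone, drawn with a triple bond, a formal negative charge on C2 and a formal positive charge on O4. The other is `C/[N:7]=[C:8](/[C:6](=[C:5]=O)Oc1ccccc1)C(F)(F)F`, an open chain. With C2 gone, what does the drawing do at the remaining ring atoms? N7-C8 rises to a double bond. C6-C8 drops to a single bond. C5-C6 rises to a double bond, and C5 now has two double bonds, one to C6 and one to its oxygen: that is the ketene end of the chain, and N7 with C8 is the imidoyl end.

By reaction energy is meant the difference between the separate, relaxed molecules of the two sides; only the level of the energy changes: the geometries are those of B3LYP-D3(BJ)/def2-SVP; the comparison is of electronic energies in the gas phase. At B3LYP-D3(BJ)/def2-SVP this step's reaction energy is 44.3 kcal/mol; at ωB97M-V/def2-TZVP it is 34.3 kcal/mol: a shift of -10.0 kcal/mol. For this class (226 counted steps), the shift has its median at -10.5 kcal/mol; -11.2 kcal/mol to -9.6 kcal/mol holds eight of ten; this step, one of those counted, lies inside that span. As to a further step of the class, take 10.5 kcal/mol off the value at B3LYP-D3(BJ)/def2-SVP, and the result estimates its reaction energy at ωB97M-V/def2-TZVP, with a margin of 0.9 kcal/mol, as far as that span reaches from the median; that margin is on the change of level alone. Applied to this step, the rule turns 44.3 kcal/mol into 33.8 kcal/mol (less 10.5 kcal/mol), against 34.3 kcal/mol at ωB97M-V/def2-TZVP; the difference, 0.5 kcal/mol, is inside the margin.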